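`Br[C:1]([CH:2]=[CH2:7])=[CH2:4].NC(=O)[CH:3]=[CH2:9]`

Two bonds have to be made: C7-C3 forms and C4-C9 forms. They join the ends of the diene `Br[C:1]([CH:2]=[CH2:7])=[CH2:4]` to the two alkene carbons of `NC(=O)[CH:3]=[CH2:9]`. No bond is broken outright.

What happens to the bonds in between? As drawn, C7-C2 drops to a single bond, C1-C4 drops to a single bond, and C3-C9 drops to a single bond, while C2-C1 rises to a double bond. The product `NC(=O)[C@@H:3]1[CH2:7][CH:2]=[C:1](Br)[CH2:4][CH2:9]1` is a ring of six carbons with bromine on C1 and the amide group on C3.

What shape does the saddle point have? The reacting atoms form a ring of six atoms there, with the diene s-cis and the approach exo. This structure, and the minima on both sides of it, were optimised at B3LYP-D3(BJ)/def2-SVP. The other two levels are single points on those same structures.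

How high is the barrier at the level that found the structures? A convention comes before any energy: unless something else is named, an energy here is an electronic energy at B3LYP-D3(BJ)/def2-SVP in the gas phase, and a barrier is counted from the separated molecules. For the approach of the two molecules up to the saddle point the calculation finds a barrier in electronic energy above the separated molecules at B3LYP-D3(BJ)/def2-SVP in the gas phase that comes to 9.6 kcal/mol.

What do the other two levels say of the same saddle point? One of them yields a barrier in electronic energy above the separated molecules at M06-2X/6-31G(d)//B3LYP-D3(BJ)/def2-SVP in the gas phase that comes to 11.5 kcal/mol. The remaining level has a barrier in electronic energy above the separated molecules at PBE0-D3(BJ)/def2-SVP//B3LYP-D3(BJ)/def2-SVP in the gas phase that comes to 7.7 kcal/mol.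

How much energy separates the two sides of the step? At the level of the optimisation the product side stands at a reaction energy of -48.2 kcal/mol in electronic energy between the separate, relaxed molecules of the two sides at B3LYP-D3(BJ)/def2-SVP in the gas phase. The single points come out as a reaction energy of -53.8 kcal/mol in electronic energy between the separate, relaxed molecules of the two sides at M06-2X/6-31G(d)//B3LYP-D3(BJ)/def2-SVP in the gas phase and, in turn, a reaction energy of -58.6 kcal/mol in electronic energy between the separate, relaxed molecules of the two sides at PBE0-D3(BJ)/def2-SVP//B3LYP-D3(BJ)/def2-SVP in the gas phase.

Which way, and by how much, does each single-point barrier differ from that of the optimisation level? Set against B3LYP-D3(BJ)/def2-SVP, M06-2X/6-31G(d)//B3LYP-D3(BJ)/def2-SVP raises the barrier, counted from the separated molecules, by 1.8 kcal/mol, both in electronic energy in the gas phase. Set against B3LYP-D3(BJ)/def2-SVP, PBE0-D3(BJ)/def2-SVP//B3LYP-D3(BJ)/def2-SVP lowers the barrier, counted from the separated molecules, by 2.0 kcal/mol, both in electronic energy in the gas phase.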